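Let us begin with what stands on the board. On one side we have the azide `COC(=O)[N:3]=[N+:1]=[N-:2]`. Its three nitrogens run in a row: N3 carries the ester group, N1 sits in the middle, and N2 stands at the free end with no group attached. On the other side we have the alkene `CCC/[CH:5]=[CH:6]/C`. C5 carries the propyl group and one hydrogen, C6 carries the methyl group and one hydrogen, and these two carbons share the double bond.

Each end of the azide can reach each end of the double bond, and that gives us a fork with two branches. Path 1 is drawn as `COC(=O)[N:3]=[N+:1]=[N-:2].CCC/[CH:5]=[CH:6]/C>>CCC[C@@H:5]1[N:2]=[N:1][N:3](C(=O)OC)[C@H:6]1C`. Here N3-C6 forms and N2-C5 forms, and the product is `CCC[C@@H]1N=NN(C(=O)OC)[C@H]1C`, with the ester-bearing nitrogen beside the carbon that holds the methyl group. Path 2 is drawn as `COC(=O)[N:3]=[N+:1]=[N-:2].CCC/[CH:5]=[CH:6]/C>>CCC[C@@H:5]1[N:3](C(=O)OC)[N:1]=[N:2][C@H:6]1C`. Here N3-C5 forms and N2-C6 forms, and the product is `CCC[C@H:5]1[C@H:6](C)[N:2]=[N:1][N:3]1C(=O)OC`, with the ester-bearing nitrogen beside the carbon that holds the propyl group. Either way a ring of five atoms closes, made of the three nitrogens and the two alkene carbons. C5-C6 and N3-N1 each drop to a single bond. The two branches make the same kinds of bond and differ in which way round the azide lands.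

What can we say from these drawings alone? The forecaster reasoned that the double bond would be almost unpolarized with one alkyl group and one hydrogen on each carbon. It reasoned that methyl and propyl would donate electrons to about the same degree. The forecaster argued that the polarization of the azide by its ester group could then show up as no bias of any size. It also judged that any difference between methyl and propyl at the forming bond would be small, since the propyl chain could rotate away. The forecaster expected that the two barriers would come out about the same.

Now to the calculation: energies are given in electronic energy at ωB97M-V/def2-TZVP//B3LYP-D3(BJ)/def2-SVP in the gas phase and a barrier is counted from the separated molecules, unless something else is named. The blind forecast that the two barriers would come out about the same holds: the barrier in electronic energy above the separated molecules at ωB97M-V/def2-TZVP//B3LYP-D3(BJ)/def2-SVP in the gas phase on path 2, 20.4 kcal/mol, and that on path 1, 20.3 kcal/mol, are about the same.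

One note on the quantities ahead: charges are IAO charges and bond orders are Wiberg bond orders in the IAO basis, at B3LYP-D3(BJ)/def2-SVP. We take path 1 to its saddle point, where the reacting atoms form a ring of five. N3-C6 at the transition state of path 1, 2.22 Å, is longer than N2-C5, 2.15 Å. Path 2 has its own saddle point, with C5 and C6 trading partners. N3-C5 at the transition state of path 2, 2.21 Å, is longer than N2-C6, 2.16 Å. And how far along the two paths are we at these points? The transition state is early in both paths.

Back to the two barriers, side by side. In the calculation, the barrier in electronic energy above the separated molecules at ωB97M-V/def2-TZVP//B3LYP-D3(BJ)/def2-SVP in the gas phase of path 1 and that of path 2 lie 0.1 kcal/mol apart, which counts as about the same. On these energies, path 1 and path 2 lie too close to name a winner.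

Next we look at the alkene carbons at the saddle points, and in each pair we take the carbon meeting N2, then the carbon meeting N3. Path 1 carries -0.14 e on C5 at the transition state of path 1 and -0.06 e on C6. Path 2 carries -0.13 e on C6 at the transition state of path 2 and -0.06 e on C5. On the azide side, the two paths are about the same in the charge on N3 and the charge on N2, all at the transition state.

And the two products? The reaction energy in electronic energy between the separate, relaxed molecules of the two sides at ωB97M-V/def2-TZVP//B3LYP-D3(BJ)/def2-SVP in the gas phase on path 2, -33.9 kcal/mol, and that on path 1, -34.0 kcal/mol, are about the same.

One last look at the two barriers. The barrier in electronic energy above the separated molecules at B3LYP-D3(BJ)/def2-SVP in the gas phase on path 2, 13.2 kcal/mol, and that on path 1, 13.0 kcal/mol, are about the same.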